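`C[N+:7](C(O)O)([O-:3])[CH3:6]`

In the reactant, nitrogen N7 has four neighbours: the methyl carbon C6, a second methyl group, a carbon bearing two hydroxyl groups and one hydrogen, and the oxygen O3. The step as drawn is `C[N+:7](C(O)O)([O-:3])[CH3:6]>>C[N:7](C(O)O)[O:3][CH3:6]`. A class here gathers steps in which the same bonds change; in this step a carbon-oxygen bond forms and a carbon-nitrogen bond breaks; its fellow members are steps that start from one molecule, from a public data set, recomputed here. The sorting looks at the changing bonds and at which of them share an atom, at nothing beyond in the molecule; the members hold up to 10 non-hydrogen atoms. The reactant is a neutral molecule of seven non-hydrogen atoms that holds two formal charges on adjacent atoms, a positive one on N7 and a negative one on O3. O3 has N7 as its single bonded neighbour and carries no hydrogen, and N7 carries none either. C6 bears three hydrogens, and N7 is its one neighbour among the non-hydrogen atoms. Of the two methyl groups on N7, the one labelled C6 is the one that bonds to O3. The two changing bonds meet at C6: C6-N7 breaks and C6-O3 forms, so the methyl group passes from nitrogen to the neighbouring oxygen within one molecule. Reactant and product are isomers, with one molecule on each side of the arrow. New in the product is a methoxy group on N7: O3 now bears C6 and N7, and N7 now has three neighbours, with no formal charge on either atom. Electronic energies in the gas phase, barriers from the minimum at the reactant end of the path; both levels on geometries from B3LYP-D3(BJ)/def2-SVP. 63.2 kcal/mol at M06-2X/def2-TZVP, 60.5 kcal/mol at ωB97M-V/def2-TZVP: this step's barrier moves by -2.7 kcal/mol between the two. In its class, 145 steps computed alike, the same change comes to -2.1 kcal/mol in the median and to between -3.2 kcal/mol and +0.1 kcal/mol in eight of ten: this step lies inside that span. The class moves by -2.1 kcal/mol in the median, by less than its allowance; on a single step the median may help or not; the barrier at ωB97M-V/def2-TZVP of a next step computed alike is estimated by its barrier at M06-2X/def2-TZVP with the class's median added, give or take 2.2 kcal/mol: the sum lay that near in eight of ten or more of the steps counted. For this step the sum of 63.2 kcal/mol and the median is 61.1 kcal/mol; the barrier at ωB97M-V/def2-TZVP is 60.5 kcal/mol, 0.6 kcal/mol away, within the allowance; without the median the distance is 2.7 kcal/mol. This step is itself among the 145 steps counted.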